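How far, and which way, is the barrier of this step corrected, and what margin belongs on a further step of its class? In the drawing `COC(=O)c1ccc([C@H:1]2[CH:6]=[CH:7][CH2:8][O:2][S@@:9]2=O)cc1>>COC(=O)c1ccc(/[CH:1]=[CH:6]\[CH:7]=[CH2:8])cc1.O=[S:9]=[O:2]`, C1 bears one hydrogen and a benzene ring whose para position carries the methyl ester group, and its ring neighbours are C6 and the sulfur atom S9. The step drawn here, read from left to right, is a retro-hetero-Diels-Alder loss of sulfur dioxide from a sultine to a diene.

The reactant's ring runs C1, C6, C7, C8, O2, S9 and back to C1. C1 is a stereocentre, and so is S9, which bears a doubly bonded oxygen outside the ring in addition to the ring oxygen O2 and C1. C6 and C7 are the alkene carbons of the ring, each with one hydrogen. C8 is a methylene group that links C7 to O2.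

Two bonds break, C1-S9 and C8-O2, and the ring opens into two molecules. C6-C7 drops to a single bond. C1-C6 rises to a double bond, drawn cis, with the benzene ring and C7 on the same side. C7-C8 rises to a double bond as well, which makes C8 the methylene end of the diene. O2-S9 rises to a double bond, and S9 now bears two doubly bonded oxygens as sulfur dioxide.

In this class one molecule passes through the saddle point; level, geometries and harmonic frequencies: B3LYP-D3(BJ)/def2-SVP; an ideal gas, 298.15 K, 1 atm; barriers count from the reactant at its lowest located minimum. A Gibbs free energy of activation adds to the electronic barrier the changes in zero-point energy, thermal enthalpy and, times minus the temperature, entropy. This step's barrier goes from 22.4 kcal/mol in electronic energy to 21.0 kcal/mol in free energy: by -1.4 kcal/mol. 324 steps of the class are counted: their median correction is -1.9 kcal/mol, and four of five run from -2.3 kcal/mol to -1.2 kcal/mol; this step's correction lies inside that range. For a further step of the class: its electronic barrier less 1.9 kcal/mol, margin 0.7 kcal/mol: enough in at least four of five counted steps. For this step the median correction gives 20.5 kcal/mol, the computed barrier 21.0 kcal/mol: a gap of 0.5 kcal/mol, inside the margin.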